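`COC(=O)[C:9](C#N)=[N+:4]=[N-:7].CC[C:5]#[CH:8]`

The ring in which the bonds change has five atoms, C9, N4, N7, C8 and C5, and the step is drawn as `COC(=O)[C:9](C#N)=[N+:4]=[N-:7].CC[C:5]#[CH:8]>>CC[C:5]1=[CH:8][N:7]=[N:4][C@:9]1(C#N)C(=O)OC`. As drawn, from left to right, this step is a 1,3-dipolar cycloaddition of a diazo compound to an alkyne. Two molecules stand on the left. The first, `COC(=O)[C:9](C#N)=[N+:4]=[N-:7]`, is a diazo compound whose diazo carbon C9 bears a cyano group and a methyl ester group; the diazo unit runs from C9 through N4 to N7, with a formal plus charge on N4 and a formal minus charge on N7. The second, `[CH:8]#[C:5]CC`, is a terminal alkyne: its C5 bears an ethyl group and its C8 bears a hydrogen. The right side holds one molecule, `CC[C:5]1=[CH:8][N:7]=[N:4][C@:9]1(C#N)C(=O)OC`, with no formal charges. Nothing splits off from either molecule: no nitrogen gas leaves, and every atom of both reactants stands in the product. Two new bonds close the ring: C9-C5 forms between the diazo carbon and the ethyl-bearing alkyne carbon, and N7-C8 forms between the end nitrogen and the alkyne carbon that bears hydrogen. C9-N4 drops to a single bond. C5-C8, a triple bond in the alkyne, drops to a double bond inside the ring. C9 is a quaternary stereocentre in the product, drawn as one configuration. Everything here is at B3LYP-D3(BJ)/def2-SVP in the gas phase, the geometries and harmonic frequencies too; the two reaction energies told here are taken between the separate, relaxed molecules of the two sides, as the product side's energy less the reactant side's; the class is one in which two molecules become one; 298.15 K, every species an ideal gas at 1 atm. The electronic reaction energy of this step, -41.3 kcal/mol, becomes -24.3 kcal/mol in free energy: the correction amounts to +17.0 kcal/mol. By itself the entropy term is +14.3 kcal/mol: of two molecules' translation and rotation only one molecule's is left in the product; the remaining +2.7 kcal/mol of the correction comes from zero-point energy and thermal enthalpy. Across all classes, over 22,021 computed steps in which two molecules become one (none larger than 28 non-hydrogen atoms), the median of the corrections is +18.1 kcal/mol and four in five fall between +16.1 kcal/mol and +19.7 kcal/mol; without a class to go by, the estimate is the electronic reaction energy plus 18.1 kcal/mol, give or take 2.0 kcal/mol. The margin is too narrow for some kinds of joining, though, whose correction is only about 15 kcal/mol. Among 479 counted steps of this class the median correction is +17.6 kcal/mol; +15.8 kcal/mol to +19.3 kcal/mol holds four in five; this step lies inside that range. For a further step of the class: add 17.6 kcal/mol to its electronic reaction energy to obtain the one in free energy; margin 1.8 kcal/mol (how far that range reaches from its median); a margin here is on the correction alone, not on the reaction energy's own accuracy. Here the rule by the count of molecules yields -23.2 kcal/mol and the calculation -24.3 kcal/mol: a gap of 1.1 kcal/mol, inside that rule's margin of 2.0 kcal/mol. With the class known, -41.3 kcal/mol plus 17.6 kcal/mol comes to -23.7 kcal/mol, which leaves 0.6 kcal/mol to the computed -24.3 kcal/mol, inside the class's margin of 1.8 kcal/mol; of the two the class's rule lands nearer.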